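`C/[CH:6]=[N+:2]1\CCC(=O)[N-:5]1.C/[CH:7]=[N:1]/C`

The bonds we have to make are C6-C7 and N5-N1, and we write them on the board in the reaction as drawn: `C/[CH:6]=[N+:2]1\CCC(=O)[N-:5]1.C/[CH:7]=[N:1]/C>>C[C@@H:6]1[N:2]2CCC(=O)[N:5]2[N:1](C)[C@H:7]1C`. As drawn, from left to right, this step is a 1,3-dipolar cycloaddition of an azomethine imine to an imine. This way round is one of two ways in which these two partners could add; calculation alone does not settle which way such partners take in an experiment. Partner A is `C/[CH:6]=[N+:2]1\CCC(=O)[N-:5]1`, which bears N2, N5 and C6, and partner B is `C/[CH:7]=[N:1]/C`, which bears N1 and C7.

Let us read the drawing slowly. Partner A carries a five-membered ring with a carbonyl group in it. N2 bears the positive charge, N5 bears the negative one, and the carbonyl carbon sits next to N5. C6-N2 and C7-N1 are drawn double. C6-N2 drops to a single bond, and so does C7-N1, yet no bond breaks. C6 and C7 each bear a methyl group, and N1 bears another.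

So we have questions to put. Do the new bonds arrive in a single event, or does an intermediate lie on the way? Which of them comes on ahead? Which partner gives up electrons, and what does it cost to bend each one into shape?

The bond orders are of Wiberg's kind, in the IAO basis and the charges are IAO charges, at B3LYP-D3(BJ)/def2-SVP. In the calculation, the path has a single stage. As for the sequence, along the path C6-C7 changes before N5-N1. The optimised structure has C6-C7 at 1.89 Å and N5-N1 at 2.31 Å at the transition state. Those two distances end up as a C6-C7 distance of 1.56 Å at the product end of the path and an N5-N1 distance of 1.41 Å.

How far has each bond come? C6-C7 has made 58% of its change in bond order at the transition state, while N5-N1 has made 30% of its change in bond order. The two drawn double bonds stand at a C6-N2 bond order of 1.21 and a C7-N1 bond order of 1.40. The saddle point is central.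

Now, which way do the electrons go? Partner A has given up 0.09 e of charge at the transition state, and partner B has taken up 0.09 e of charge at the transition state. Turning to the frontier orbitals, the gap from the HOMO of partner A to the LUMO of partner B at B3LYP-D3(BJ)/def2-SVP, 6.0 eV, is larger than the gap from the HOMO of partner B to the LUMO of partner A at B3LYP-D3(BJ)/def2-SVP, 5.3 eV.

Then we come to the height of the climb. What follows is electronic energy at ωB97M-V/def2-TZVP on geometries from B3LYP-D3(BJ)/def2-SVP in the gas phase, with each barrier counted from the complex of the two partners, wherever nothing else is named. The calculation gives a 33.6 kcal/mol barrier in electronic energy above the complex of the two partners at ωB97M-V/def2-TZVP//B3LYP-D3(BJ)/def2-SVP in the gas phase.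

What about the bending of each partner? The electronic distortion energy of partner A at B3LYP-D3(BJ)/def2-SVP in the gas phase, 18.8 kcal/mol, is smaller than that of partner B, 20.6 kcal/mol. Next comes an electronic interaction energy of -20.5 kcal/mol between the two distorted partners at the transition state at B3LYP-D3(BJ)/def2-SVP in the gas phase.

Where does the step end? The computed path closes with a -2.3 kcal/mol reaction energy in electronic energy between the minima at the two ends of the path at ωB97M-V/def2-TZVP//B3LYP-D3(BJ)/def2-SVP in the gas phase.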